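`O=[c:5]1[o:7][c:6](-c2ccc(C3CCCC3)cc2)[n:2][s:4]1`

You have a benzene ring on C6 and a carbonyl oxygen on C5, and here they are in the reaction as drawn: `O=[c:5]1[o:7][c:6](-c2ccc(C3CCCC3)cc2)[n:2][s:4]1>>O=[C:5]=[O:7].c1cc([C:6]#[N+:2][S-:4])ccc1C1CCCC1`.

The step drawn here, read from left to right, is a loss of carbon dioxide from a 1,3,4-oxathiazol-2-one to a nitrile sulfide.

What is the molecule on the left? It is a five-membered ring that runs C5, O7, C6, N2, S4 and closes from S4 back to C5. What does C6 carry, beyond its two ring neighbours? It carries the benzene ring, and para to C6 on that benzene ring stands a cyclopentyl group. And C5? It is the carbonyl carbon, with O7 on one side and S4 on the other.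

What do you find on the right? You find two separate molecules. One is carbon dioxide, built from C5, O7 and the carbonyl oxygen, with C5 in the middle. The other is the nitrile sulfide: the aryl group on C6, then N2, then S4 as the end atom of the chain. S4 is bonded to N2 alone and bears a formal negative charge, and N2 bears a formal positive charge.

Which bonds are gone? Two bonds break: C6-O7 and S4-C5. Which bonds are new? No pair of atoms becomes bonded that was unbonded in the ring. What you see on the product side is a change of drawn order. C5-O7 rises to a double bond, and C6-N2 is drawn as a triple bond in the nitrile sulfide.

Each reaction energy is taken between the separate, relaxed molecules of the two sides; the geometries come from B3LYP-D3(BJ)/def2-SVP and stay the same at both levels; the energies are electronic, in the gas phase.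

The reaction energy of this step is 14.5 kcal/mol at B3LYP-D3(BJ)/def2-SVP, 11.5 kcal/mol at B3LYP-D3(BJ)/def2-TZVP; that is a shift of -3.0 kcal/mol.

In this class, with 261 steps counted, the median shift is -2.9 kcal/mol, with eight of ten between -3.2 kcal/mol and -2.2 kcal/mol; this step, one of those counted, lies inside that span.

With a further step of this class in hand, the estimate of the reaction energy at B3LYP-D3(BJ)/def2-TZVP is the value at B3LYP-D3(BJ)/def2-SVP less 2.9 kcal/mol, usually to within 0.7 kcal/mol, that span's farthest reach from its median; the margin tells how well the one level can stand in for the other in this class, not how accurate either is.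

This step by the rule: 14.5 kcal/mol less 2.9 kcal/mol comes to 11.6 kcal/mol, against 11.5 kcal/mol at B3LYP-D3(BJ)/def2-TZVP, 0.1 kcal/mol away, inside the margin.

How often such an estimate holds was counted on some computed cases of the class; for further cases it may hold less often.

With the geometries unchanged, a better level, ωB97M-V/def2-TZVP, gives this step a reaction energy of +21.6 kcal/mol.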